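Which bonds have to be made and broken in `CC(C)Oc1ccc[c:9]([N+:4]#[C-:8])c1>>CC(C)Oc1ccc[c:9]([C:8]#[N:4])c1`, and what sits at the reacting atoms?

As drawn, from left to right, this step is a rearrangement of an isocyanide to a nitrile.

One bond forms and one breaks: C9-C8 forms, and C9-N4 breaks. Three atoms are involved, namely C9, N4 and C8.

In the reactant, C9 is a carbon of a six-membered benzene ring. It is bonded to its two ring neighbours and to N4. N4 is the inner atom of the isocyano group: it carries a formal positive charge and has two neighbours, C9 and C8. A triple bond joins it to C8, the terminal atom of the group, which carries a formal negative charge and has N4 as its one neighbour.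

Both ring carbons next to C9 bear a hydrogen. The ring has one other substituent, an isopropoxy group, bonded through its oxygen to a ring carbon separated from C9 by one ring position. That oxygen also bears a carbon with two methyl groups and one hydrogen. Four ring carbons in all bear a hydrogen.

In the product, C9 bears C8, and N4 is the terminal atom, with C8 as its one neighbour. The new group on the ring is a cyano group, with a triple bond drawn between its two atoms, and the product carries no formal charges. The isopropoxy group stands on the same ring carbon in both structures.

Barriers from the reactant at its lowest located minimum, in electronic energy, in the gas phase, on geometries optimised at B3LYP-D3(BJ)/def2-SVP.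

From B3LYP-D3(BJ)/def2-SVP to B3LYP-D3(BJ)/def2-TZVP this step's barrier goes from 42.1 kcal/mol to 39.3 kcal/mol: by -2.8 kcal/mol.

Eight of ten of the 192 steps of its class computed alike show a move between -3.4 kcal/mol and -2.5 kcal/mol, with a median of -2.8 kcal/mol: this step lies inside that span.

A next step of this class computed alike: its barrier at B3LYP-D3(BJ)/def2-SVP plus the class's median, give or take 0.6 kcal/mol, is what to expect at B3LYP-D3(BJ)/def2-TZVP: it held in eight of ten or more of these steps.

Held against this step: the sum, 39.3 kcal/mol, lies 0.0 kcal/mol from the barrier at B3LYP-D3(BJ)/def2-TZVP, 39.3 kcal/mol: inside the allowance.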